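In `C/[N:7]=[N+:2](\C)[N-:8]C(=O)C(F)(F)F.N#CC[CH:9]=[CH2:6]>>C[N:7]1[N:2](C)[N:8](C(=O)C(F)(F)F)[C@H:9](CC#N)[CH2:6]1`, N7-C6 and N8-C9 form, N7-N2 drops to a single bond and C6-C9 drops to a single bond. The step drawn here, read from left to right, is a 1,3-dipolar cycloaddition of an azimine to an alkene. The azimine `C/[N:7]=[N+:2](\C)[N-:8]C(=O)C(F)(F)F` is an open chain of three nitrogen atoms: N7, N2 and N8. N7 carries a methyl group and is double-bonded to N2. N2, the central atom of the chain, carries the second methyl group and the formal positive charge. N8 is single-bonded to N2 and carries the formal negative charge; its other substituent is a trifluoroacetyl group, attached through the carbonyl carbon. The alkene `N#CC[CH:9]=[CH2:6]` has its double bond between C6 and C9. C6 is the methylene end and bears two hydrogen atoms. C9 bears one hydrogen atom and a cyanomethyl group, whose methylene carbon stands between the double bond and the cyano group. The reacting atoms pair off as drawn: N7, the chain end with the methyl group, bonds to the methylene end C6, and N8, the chain end with the trifluoroacetyl group, bonds to C9, the alkene carbon with the cyanomethyl group. The cyano group, the carbonyl group and the carbon-fluorine bonds are the same on both sides of the drawn reaction. The product `C[N:7]1[N:2](C)[N:8](C(=O)C(F)(F)F)[C@H:9](CC#N)[CH2:6]1` has a new five-membered ring of three adjacent nitrogen atoms and two carbon atoms, and it bears no formal charges. C9 is now a stereocentre, drawn as a single configuration.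

Counted from the separated molecules: electronic energies, gas phase, geometries from B3LYP-D3(BJ)/def2-SVP throughout. The path computed for this step runs through the exo saddle point. +6.9 kcal/mol: by so much this step's barrier moves from B3LYP-D3(BJ)/def2-SVP, 4.1 kcal/mol, to B3LYP-D3(BJ)/def2-TZVP, 11.0 kcal/mol. Over 162 steps of the class, computed alike, that change has a median of +6.4 kcal/mol; its middle eight tenths run from +4.5 kcal/mol to +7.8 kcal/mol: this step lies inside that span. A next step of this class computed alike: its barrier at B3LYP-D3(BJ)/def2-SVP plus the class's median, give or take 1.9 kcal/mol, is what to expect at B3LYP-D3(BJ)/def2-TZVP: it held in eight of ten or more of these steps. This step's own sum, 10.5 kcal/mol, misses its barrier at B3LYP-D3(BJ)/def2-TZVP by 0.5 kcal/mol: within the allowance; taken as it is, the barrier at B3LYP-D3(BJ)/def2-SVP misses that at B3LYP-D3(BJ)/def2-TZVP by 6.9 kcal/mol; this step is itself among the 162 steps counted.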